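`C[C:2]1=[CH:5][CH:8]=[CH:9]C1.FC(F)(F)[CH:6]=[O:1]>>C[C@:2]12C[C@H:9]([CH:8]=[CH:5]1)[C@H:6](C(F)(F)F)[O:1]2`

`CO[C:2]1=[CH:5][CH:8]=[CH:9]C1.FC(F)(F)[CH:6]=[O:1]>>CO[C@:2]12C[C@H:9]([CH:8]=[CH:5]1)[C@H:6](C(F)(F)F)[O:1]2`

Each of the two reactions drawn here, read from left to right, is a hetero-Diels-Alder reaction of a diene with a heterodienophile.

The single change between the two structures sits on C2: the methyl member has a methyl group there, the methoxy member a methoxy group, attached through its oxygen. In both members the diene is a substituted cyclopentadiene: a five-membered carbon ring with C5-C2 and C9-C8 drawn as double bonds, and a methylene carbon linking C9 back to C2. The partner is trifluoroacetaldehyde; its C6-O1 double bond is the reacting unit, and C6 also carries a trifluoromethyl group and one hydrogen. Same bookkeeping for both members: two bonds form, C9-C6 and C2-O1, and no bond breaks. C5-C2, C9-C8 and C6-O1 each drop to a single bond, and C8-C5 rises to a double bond. Note the position: the varied group stands directly on C2, an atom that gains a bond. Each product is a bicycle with C2 and C9 as bridgeheads, joined by three bridges: O1 with C6, C5 with C8, and the methylene carbon. In the methoxy member's product, C2 ends up carrying two oxygens; in the methyl member's product, it carries a methyl group and O1.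

For either member a barrier is the height above the separated molecules; a gap is called only where it is larger than 1.0 kcal/mol; the numbers compared are electronic energies in the gas phase; both levels are asked on one set of geometries, optimised at B3LYP-D3(BJ)/def2-SVP.

For the methyl member the barrier at M06-2X/def2-TZVP is 7.5 kcal/mol, for the methoxy member it is 3.7 kcal/mol: the two lie 3.8 kcal/mol apart, and the methoxy member has the lower barrier.

At ωB97M-V/def2-TZVP, the methyl member has a barrier of 6.8 kcal/mol and the methoxy member one of 3.1 kcal/mol; the methoxy member's is the lower by 3.7 kcal/mol.

With the change of level the methyl member's barrier moves by -0.7 kcal/mol and the methoxy member's by -0.6 kcal/mol; the gap between the two, counted as the methoxy member's barrier less the methyl member's, changes from -3.8 kcal/mol to -3.7 kcal/mol, by 0.1 kcal/mol.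

Among 527 counted pairs that 530 reactions of the class form, the sizes of the moves have these medians: 0.5 kcal/mol for a barrier, 0.2 kcal/mol for a gap; for eight of ten gaps the move is 0.4 kcal/mol or less; of the 379 pairs whose gap is called at M06-2X/def2-TZVP, the order is kept at ωB97M-V/def2-TZVP by 361, turned round by none and too close to call for 18; this pair is one of those counted.

With a further pair of the class in view, carry the gap over from M06-2X/def2-TZVP to ωB97M-V/def2-TZVP unchanged and allow 0.4 kcal/mol, which covers eight cases of ten; a barrier by itself moves by 0.5 kcal/mol in the median, at least twice as far as a gap (0.2 kcal/mol); how true either level is lies outside these numbers.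

Worked on this pair: a move of 0.1 kcal/mol, within the 0.4 kcal/mol that eight of ten keep; and the order stands: the lower barrier is the methoxy member's at M06-2X/def2-TZVP and at ωB97M-V/def2-TZVP.

How often such an estimate holds was counted on some computed cases of the class; for further cases it may hold less often.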